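The step as drawn: `C1NC(=Nc2ccc(cc2)C(N(C[CH:1]=[CH2:3])c2ncc(c[c:7]2)N=C2NCCN2)=O)NC1>>[c:7]12cc(N=C3NCCN3)cnc2N(C[C@H:1]1[CH2:3])C(=O)c1ccc(N=C2NCCN2)cc1`. What sits at the reacting atoms? C7 is a ring carbon of the pyridine and bears the open valence. Next to it stands the ring carbon that carries the amide nitrogen. That nitrogen also bears the allyl group: its methylene is bound to C1, and C3 is the terminal methylene of the alkene. The amide carbonyl carries a benzene ring, and each aromatic ring carries a cyclic guanidine group.

The step is an attack of an aryl radical on an allyl group that makes a five-membered ring. What has to change? C1-C7 forms, and C3-C1 drops to a single bond, with the open valence on C3 in the product. The new ring holds the amide nitrogen, its methylene, C1, C7 and the pyridine carbon bound to that nitrogen.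

The drawing gives no lengths, so a careful reader has to ask for them. What is the alkene bond like in the reactant? The calculation returns C3-C1 at 1.32 Å at the path's reactant end. How far apart are the two carbons of the new bond at the saddle point, and what has become of the alkene bond there? The computed structure has a C1-C7 separation of 2.25 Å at the transition state, alongside C3-C1 measuring 1.35 Å at the transition state. And in the product? There we find C1-C7 at 1.52 Å at the product end of the path, alongside C3-C1 measuring 1.48 Å at the path's product end.

Geometry says nothing about cost, so energies must come next. For these, barriers count from the starting minimum, in gas-phase electronic energy. Behind both energies and geometries stands OrbMol v2, a neural network potential. How high is the climb to this transition state? The step has a barrier of 6.0 kcal/mol. And where does it finish? Its balance is a reaction energy of -28.8 kcal/mol, between the minima at either end. The barrier rests on a single starting conformer. The potential was fitted to ωB97M-V in def2-TZVPD.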